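I start with what is drawn: `C/[N:4]=[N+:1](\C)[N-:6]C(=O)C(F)(F)F.COC(=O)O[CH:8]=[CH2:9]>>COC(=O)O[C@@H:8]1[N:4](C)[N:1](C)[N:6](C(=O)C(F)(F)F)[CH2:9]1`. On the left, N4 carries a methyl group and is double-bonded to N1, which carries the other methyl group and the formal plus charge. N6 carries the formal minus charge and the trifluoroacetyl group. On the alkene, C8 bears the methoxycarbonyloxy group through its oxygen, and C9 is the bare methylene end. I pair the atoms by their labels: N4-C8 forms and N6-C9 forms. N4-N1 drops to a single bond, and C8-C9 drops to a single bond. A ring closes through C8, N4, N1, N6 and C9.

The step drawn here, read from left to right, is a 1,3-dipolar cycloaddition of an azimine to an alkene.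

The transition state in the calculation has the endo shape. I work with one set of geometries: the saddle point and the minima on both sides are optimised at B3LYP-D3(BJ)/def2-SVP in gas phase. Every other level is a single point on those geometries. I have two questions now. How high is the barrier at each level? What reaction energy goes with it?

Unless something else is named, an energy here is an electronic energy at B3LYP-D3(BJ)/def2-SVP in the gas phase, and a barrier is counted from the separated molecules. I begin with the level of the geometries. The calculation finds a barrier in electronic energy above the separated molecules at B3LYP-D3(BJ)/def2-SVP in the gas phase that comes to 5.9 kcal/mol. For the whole step I write down a -52.9 kcal/mol reaction energy in electronic energy between the separate, relaxed molecules of the two sides at B3LYP-D3(BJ)/def2-SVP in the gas phase.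

Next I take the dispersion term away. The same structures now carry a barrier in electronic energy above the separated molecules at B3LYP/def2-SVP//B3LYP-D3(BJ)/def2-SVP in the gas phase that comes to 16.4 kcal/mol. The two sides of the step are separated by a -43.8 kcal/mol reaction energy in electronic energy between the separate, relaxed molecules of the two sides at B3LYP/def2-SVP//B3LYP-D3(BJ)/def2-SVP in the gas phase. What does the dispersion term do to the barrier? At B3LYP-D3(BJ)/def2-SVP, in electronic energy, the D3(BJ) dispersion term lowers the barrier, counted from the separated molecules, by 10.5 kcal/mol.

The last level changes functional and basis set at once. I note a barrier in electronic energy above the separated molecules at M06-2X/6-311+G(d,p)//B3LYP-D3(BJ)/def2-SVP in the gas phase that comes to 13.8 kcal/mol. The step as a whole comes with a -55.0 kcal/mol reaction energy in electronic energy between the separate, relaxed molecules of the two sides at M06-2X/6-311+G(d,p)//B3LYP-D3(BJ)/def2-SVP in the gas phase. What is the shift against the level of the geometries? Set against B3LYP-D3(BJ)/def2-SVP, M06-2X/6-311+G(d,p)//B3LYP-D3(BJ)/def2-SVP raises the barrier, counted from the separated molecules, by 7.8 kcal/mol, both in electronic energy in the gas phase.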